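Look at what sits on the reacting atoms in this reaction: `Fc1cc(/[CH:1]=[CH:9]/C(=O)OC(C)(C)C)cc2[C@H](C(OC(C)(C)C)=O)[C@H](Oc21)c1cc(c(cc1)O)F.[cH:5]1o[cH:6][cH:2][cH:8]1>>O1[C@H](c2cc(c(O)cc2)F)[C@H](c2cc(cc(c21)F)[C@@H:1]1[C@@H:5]2[CH:8]=[CH:2][C@H:6]([C@H:9]1C(=O)OC(C)(C)C)O2)C(OC(C)(C)C)=O`. On the alkene, C1 carries the fluorinated aryl ring and C9 carries a tert-butyl ester group. In the furan, C5 and C6 each sit next to the ring oxygen, and C8 and C2 lie between them. What has to change? C1-C5 forms and C9-C6 forms. C9-C1 becomes single, C5-C8 and C2-C6 each drop to a single bond, and C8-C2 rises to a double bond. Read left to right, the step is a Diels-Alder reaction.

What would you expect from these structures? The forecaster saw the drawings, the bonds that change, the method and what was asked, and no number. The forecaster reasoned that the furan would make a poor partner because the step should sacrifice the stabilization of its ring. It reasoned that the aryl ring on C1 would lose its conjugation with the alkene. It judged that a single ester group would give the alkene limited activation. The forecaster concluded that these points would push the barrier up. On the two new bonds, the forecaster reasoned that the ester would polarize the alkene and make C1 the electrophilic end. It reasoned that attack by C5 at C1 would place negative charge on C9, where the ester could stabilize it. The forecaster therefore expected C1-C5 to be the shorter bond at the saddle point and C9-C6 to be the longer one. Energies and geometries are those of OrbMol v2, a neural network potential. The potential imitates ωB97M-V/def2-TZVPD. Energies and geometries both carry a correction from a small network taught on related steps at the potential's target DFT level.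

So what does the calculation show? The optimised structure shows C1-C5 at 2.07 Å and C9-C6 at 2.13 Å in the transition structure. The forecast of 2.07 Å for C1-C5 came out right to the printed digit. Turning to the other forming bond, the forecast of 2.35 Å for C9-C6 came out 0.22 Å too long. And the finished bonds? The calculation yields C1-C5 at 1.57 Å at the product end of the path and C9-C6 at 1.57 Å at the path's product end.

How far have the bonds changed? GFN2-xTB yielded the Wiberg bond orders and the charges. For the forming bonds you read C1-C5 with a bond order of 0.39 at the saddle and C9-C6 with a bond order of 0.35. The alkene bond stands at C9-C1 with a bond order of 1.39. The furan ring shows C5-C8 with a bond order of 1.29, C8-C2 with a bond order of 1.57 and C2-C6 with a bond order of 1.30. Which partner gives electrons? The furan has given up electron density at the transition state, and the substrate has taken up electron density at the transition state.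

Now, how high is the step? The zero is the complex of the two partners, in gas-phase electronic energy. The calculation yields a barrier of 26.3 kcal/mol. The blind forecast of 25.0 kcal/mol for the barrier turned out 1.3 kcal/mol too low. And where does the step finish? Last comes an energy change of -4.1 kcal/mol between the path's two minima. The barrier counts from a single conformer and arrangement of the partners, and a lower one is not ruled out. The carbonyl group on the alkene lies away from the diene (exo), and the other approach is not told here.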